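`COC(=O)c1ccc([S@:8]([CH2:1][CH3:3])=[O:7])cc1`

H3-O7, H3-C3 and C1-S8 are the bonds at stake in `COC(=O)c1ccc([S@:8]([CH2:1][CH3:3])=[O:7])cc1>>[CH2:3]=[CH2:1].COC(=O)c1ccc([S:8][OH:7])cc1`.

As drawn, from left to right, this step is a sulfoxide syn elimination.

What is the one molecule on the left? It is the aryl ethyl sulfoxide `[CH3:3][CH2:1][S@:8](=[O:7])c1ccc(C(=O)OC)cc1`. Its ethyl group consists of C1, the methylene carbon bonded to S8, and C3, the methyl carbon that bears H3. The aryl group on S8 is a benzene ring with a methyl ester para to the sulfur. S8 is drawn as a stereocentre, and O7 stands on it as the sulfoxide oxygen.

What stands on the right? There are two molecules. One is ethene, `[CH2:3]=[CH2:1]`, built from C3 and C1. The other is the sulfenic acid `COC(=O)c1ccc([S:8][OH:7])cc1`, which carries the same aryl group on S8. Its sulfur bears no stereo mark as drawn.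

Which bonds are new, and which are gone? H3-O7 forms, and it is the one new bond between two atoms that were apart on the left. H3-C3 breaks, and C1-S8 breaks, which makes two bonds lost. C3-C1 rises to a double bond. The sulfur-oxygen bond is drawn double in the sulfoxide and single in the sulfenic acid.

How do the reacting atoms lie in the drawing? C3 is the carbon beyond C1 as seen from S8, and all five named atoms belong to the one molecule on the left.

The two reaction energies told here are taken between the separate, relaxed molecules of the two sides, as the product side's energy less the reactant side's; in this class one molecule becomes two; everything here is at B3LYP-D3(BJ)/def2-SVP in the gas phase, the geometries and harmonic frequencies too. The electronic reaction energy of this step, 13.5 kcal/mol, becomes 10.4 kcal/mol with zero-point energy: the correction amounts to -3.1 kcal/mol. Every vibration keeps some energy even at absolute zero, its zero-point energy; where one molecule splits, some of its vibrations turn into translation and rotation of the two parts, which takes from the product side's zero-point energy. Over all 8,144 computed steps in which one molecule becomes two, whatever their class, none larger than 24 non-hydrogen atoms, the correction has a median of -3.8 kcal/mol, and four in five lie between -5.0 kcal/mol and -2.4 kcal/mol; without a class to go by, the estimate is the electronic reaction energy less 3.8 kcal/mol, give or take 1.4 kcal/mol. In this one class 93 steps are counted: median correction -2.9 kcal/mol, four fifths of them between -3.2 kcal/mol and -2.5 kcal/mol; the step told here stands inside that range. With the class known, take 2.9 kcal/mol off a further step's electronic reaction energy to get the one with zero-point energy, with a margin of 0.4 kcal/mol (how far that range reaches from its median); the two margins come from how far the corrections scatter; the error of the level itself is in neither. On this step, by the count of molecules alone, 13.5 kcal/mol less 3.8 kcal/mol gives 9.7 kcal/mol, 0.7 kcal/mol from the computed 10.4 kcal/mol: inside the count's margin of 1.4 kcal/mol. With the class's median instead, 13.5 kcal/mol less 2.9 kcal/mol makes 10.6 kcal/mol, 0.2 kcal/mol away from the computed 10.4 kcal/mol, inside the class's margin of 0.4 kcal/mol; of the two the class's rule lands nearer.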